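The bonds to make and break stand in the drawing `C[B:7](C)[C@@H:5]1[CH:9]=[CH:8][CH:1]=[C:3]1C(F)F>>C[B:7](C)[C@:3]1(C(F)F)[CH:5]=[CH:9][CH:8]=[CH:1]1`: B7-C3 forms and B7-C5 breaks.

Which atoms are these? B7 carries two methyl groups and keeps them throughout. In the reactant it is bonded to C5, a ring carbon that bears a hydrogen. C3, the neighbouring ring carbon, bears the difluoromethyl group. The ring has five carbons on both sides of the arrow, and the boron atom passes from one ring carbon to its neighbour.

What becomes of the two ring double bonds? The reactant has them drawn at C3-C1 and C8-C9. C3-C1 drops to a single bond, and so does C8-C9. C5-C9 rises to a double bond, and so does C1-C8. In the product, C5 still has its hydrogen, and C3 holds the boron atom and the difluoromethyl group. The step drawn here, read from left to right, is a [1,5]-sigmatropic shift of a boryl group around a cyclopentadiene ring.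

How high is the saddle point between these two structures? The answer needs a stated count. For what comes here, the level is ωB97M-V/def2-TZVP//B3LYP-D3(BJ)/def2-SVP in the gas phase and the energies are given in electronic energy, unless something else is named; a barrier is counted from the reactant at its lowest located minimum. In the calculation, the saddle point presents a barrier in electronic energy above the reactant at its lowest located minimum at ωB97M-V/def2-TZVP//B3LYP-D3(BJ)/def2-SVP in the gas phase that comes to 6.9 kcal/mol.

Does that number stay put when the structures stay and the level of theory changes? Keeping the structures of the saddle point and of the minima on both sides as B3LYP-D3(BJ)/def2-SVP gave them, the barrier in electronic energy above the reactant at its lowest located minimum in the gas phase is 8.3 kcal/mol at B3LYP-D3(BJ)/def2-SVP, 5.9 kcal/mol at M06-2X/6-31G(d), 4.9 kcal/mol at PBE0-D3(BJ)/def2-SVP and 6.9 kcal/mol at ωB97M-V/def2-TZVP.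

How far do two of these stand from the level that supplied the geometries? Set against B3LYP-D3(BJ)/def2-SVP, M06-2X/6-31G(d)//B3LYP-D3(BJ)/def2-SVP lowers the barrier, counted from the reactant at its lowest located minimum, by 2.4 kcal/mol, both in electronic energy in the gas phase. In the same comparison, set against B3LYP-D3(BJ)/def2-SVP, PBE0-D3(BJ)/def2-SVP//B3LYP-D3(BJ)/def2-SVP lowers the barrier, counted from the reactant at its lowest located minimum, by 3.4 kcal/mol, both in electronic energy in the gas phase.

Where does the step lead, and how do its two ends compare? The step ends with a 2.8 kcal/mol reaction energy in electronic energy between the minima at the two ends of the path at B3LYP-D3(BJ)/def2-SVP in the gas phase. The computed path shows a 1.6 kcal/mol reaction energy in electronic energy between the minima at the two ends of the path at ωB97M-V/def2-TZVP//B3LYP-D3(BJ)/def2-SVP in the gas phase.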